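Which bonds change when these two molecules react, `F[C:1]([CH:8]=[CH2:3])=[CH2:2].c1ccc([C:4](c2ccccc2)=[S:5])cc1>>F[C:1]1=[CH:8][CH2:3][S:5][C:4](c2ccccc2)(c2ccccc2)[CH2:2]1`, and what stands on each side of the arrow?

Two bonds have to be made: C2-C4 forms and C3-S5 forms. No bond is lost outright. C4-S5 drops to a single bond, C2-C1 and C8-C3 each drop to a single bond, and C1-C8 rises to a double bond. As drawn, from left to right, this step is a hetero-Diels-Alder reaction of a diene with a thiocarbonyl compound.

On the left stands the diene `[CH2:3]=[CH:8][C:1](=[CH2:2])F`, a chain of four carbons in the order C2, C1, C8, C3. The fluorine atom sits on C1, one of the two inner carbons, and the other inner carbon, C8, carries one hydrogen. The two ends of the chain, C2 and C3, are methylene ends with two hydrogens each. Its partner is `[S:5]=[C:4](c1ccccc1)c1ccccc1`, thiobenzophenone, in which C4 carries two phenyl rings and is joined to the sulfur atom S5, the sole neighbour of that sulfur.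

On the right stands one molecule, `F[C:1]1=[CH:8][CH2:3][S:5][C:4](c2ccccc2)(c2ccccc2)[CH2:2]1`. Its ring has six members, five carbons and one sulfur. The methylene end beside the fluorine-bearing carbon is the one bound to the diphenyl carbon, and the methylene end beside C8 is the one bound to sulfur. C4 now has four neighbours: S5, C2 and one carbon from each phenyl ring. S5 now has two neighbours, C3 and C4. The fluorine-bearing C1 takes no new partner of its own, and neither does C8: the new connections reach the chain at its two ends.

The two levels differ in how the energy is computed, not in the structures: the geometries are those of B3LYP-D3(BJ)/def2-SVP; each reaction energy is taken between the separate, relaxed molecules of the two sides; the comparison is of electronic energies in the gas phase. At B3LYP-D3(BJ)/def2-SVP this step's reaction energy is -31.9 kcal/mol; at B3LYP-D3(BJ)/def2-TZVP it is -26.3 kcal/mol; the shift is +5.6 kcal/mol. Among the 160 steps counted for this class, the median shift is +5.4 kcal/mol, with eight of ten between +4.4 kcal/mol and +6.3 kcal/mol; this step is among those counted and lies inside that span. For a further step of this class, the class's rule gives that step's reaction energy at B3LYP-D3(BJ)/def2-TZVP as the one at B3LYP-D3(BJ)/def2-SVP plus 5.4 kcal/mol, give or take 1.0 kcal/mol (how far that span reaches from its median); such a margin covers the move from one level to the other and says nothing of the error left at the second. For this step the rule yields -31.9 kcal/mol plus 5.4 kcal/mol, that is -26.5 kcal/mol; the calculation at B3LYP-D3(BJ)/def2-TZVP has -26.3 kcal/mol, 0.2 kcal/mol away, inside the margin; if the 5.4 kcal/mol is left out, the gap comes to 5.6 kcal/mol. On the same geometries the more reliable ωB97M-V/def2-TZVP gives this step a reaction energy of -36.4 kcal/mol.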